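A: Start at the reactant end, with every bond as drawn. The molecule is `C[N@H+:5]([O-:6])[CH2:7]O`. N5 carries a formal positive charge and four neighbours: a methyl group, a hydrogen, the oxide oxygen O6 and the methylene carbon C7. O6 carries the formal negative charge and is bonded to N5 alone. C7 also bears a hydroxyl group.

B: And the product end?

A: There we have `C[NH:5][O:6][CH2:7]O`. N5 keeps its methyl group, its hydrogen and O6. C7, with its hydroxyl group still on it, now sits on O6. Both formal charges are gone.

B: So the hydroxymethyl group moves from nitrogen to the neighbouring oxygen. Which bonds does that touch?

A: Two. C7-N5 breaks. C7-O6 forms. The link between N5 and O6 is drawn single on both sides.

B: Then my questions. Where on the path does the transition state lie? How high is it? And at that point, which of the two bonds has come further?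

A: Conventions, then we walk. For the bonding, bond orders are Wiberg bond orders in the IAO basis and charges are IAO charges. For the energies, unless something else is named, an energy here is an electronic energy at B3LYP-D3(BJ)/def2-SVP in the gas phase, and a barrier is counted from the minimum at the reactant end of the path.

B: Good. Take a point near the start of the stretch and look at how C7 stands to its two partners.

A: In the calculation, 5% into the stretch of the path in which the bonds change, the electronic energy at B3LYP-D3(BJ)/def2-SVP in the gas phase stands at 19.6 kcal/mol above the minimum at the reactant end of the path; C7-O6 is 2.22 Å long (bond order 0.07), C7-N5 is 1.74 Å long (0.74).

B: Now go on to the top. Where is it?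

A: As computed, the transition state lies at 51% of the stretch of the path in which the bonds change. By the bonds themselves, judged by how far the bond changes have come, the transition state is central.

B: What does C7 hold on to there?

A: At that spot, 51% into the stretch of the path in which the bonds change, the electronic energy at B3LYP-D3(BJ)/def2-SVP in the gas phase stands at 57.2 kcal/mol above the minimum at the reactant end of the path; C7-O6 is 1.93 Å long (bond order 0.36), C7-N5 is 1.97 Å long (0.34).

B: Two partial bonds on one carbon. Which has come further?

A: On that, C7-N5 is further along than C7-O6 at the transition state.

B: Is there a resting place anywhere between the two ends?

A: The profile settles that: the path runs in one stage.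

B: And the height, stated as a barrier?

A: The migration has a barrier in electronic energy above the minimum at the reactant end of the path at B3LYP-D3(BJ)/def2-SVP in the gas phase that comes to 57.2 kcal/mol. A single-point energy on the same geometries yields a barrier in electronic energy above the minimum at the reactant end of the path at ωB97M-V/def2-TZVP//B3LYP-D3(BJ)/def2-SVP in the gas phase that comes to 58.4 kcal/mol.

B: Then finish the walk. Look at C7 once more near the product end of the stretch, and at what remains between it and N5.

A: The optimised path shows that 97% into the stretch of the path in which the bonds change, the electronic energy at B3LYP-D3(BJ)/def2-SVP in the gas phase stands at 9.5 kcal/mol above the minimum at the reactant end of the path; C7-O6 is 1.57 Å long (bond order 0.87), C7-N5 is 2.16 Å long (0.02).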